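`CC[C:1](C)=[N+:2]=[N-:4].N#CC[CH:9]=[CH2:7]`

Two new bonds have to be made here, C1-C9 and N4-C7, and no bond of the drawn structures is broken outright. The partners are `CC[C:1](C)=[N+:2]=[N-:4]` and `N#CC[CH:9]=[CH2:7]`. In the diazo compound, C1 carries an ethyl and a methyl group and is doubly bonded to N2, which in turn is bonded to the terminal nitrogen N4. N2 is drawn with a positive formal charge, N4 with a negative one. In the alkene, C7 is the unsubstituted methylene end and C9 is the carbon that bears the cyanomethyl group.

The product is `CC[C@@:1]1(C)[N:2]=[N:4][CH2:7][C@H:9]1CC#N`. Its ring has five members: C1, N2, N4, C7 and C9. C1 is now bonded to C9, and N4 to C7. C1-N2 drops to a single bond, and C9-C7 drops to a single bond as well. The double bond of the product ring stands between the two nitrogen atoms. The formal charges are gone. C1 and C9 have both become stereocentres, with four different groups on each.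

That leaves several questions which the drawings cannot settle. Do the carbon-carbon bond and the nitrogen-carbon bond change together or one after the other? Where on the way does the transition state lie? How high is the climb?

Some conventions are needed for the walk from the reactant end to the product end. For the bonding, by bond order is meant the Wiberg bond order in the IAO basis, by charge the IAO charge. For the heights, energies are given in electronic energy at B3LYP-D3(BJ)/def2-SVP in the gas phase, unless something else is named, and a barrier is counted from the complex of the two partners.

Start near the reactant end and look at the two gaps that have to close, the one between C1 and C9 and the one between N4 and C7. In the calculation, at 3% of the stretch of the path in which the bonds change the electronic energy at B3LYP-D3(BJ)/def2-SVP in the gas phase is 6.9 kcal/mol above the complex of the two partners, with C1-C9 at 2.77 Å (bond order 0.05), N4-C7 at 2.67 Å (0.06).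

The next thing to look for is the top of the path. According to the computed path, the transition state lies at 45% of the stretch of the path in which the bonds change. What matters to a synthetic chemist there is the height, and the saddle point stands for a 16.2 kcal/mol barrier in electronic energy above the complex of the two partners at B3LYP-D3(BJ)/def2-SVP in the gas phase. A second functional on the same geometries returns a 17.5 kcal/mol barrier in electronic energy above the complex of the two partners at ωB97M-V/def2-TZVP//B3LYP-D3(BJ)/def2-SVP in the gas phase.

Beyond the top, the same two distances are worth a second look, now on the product side, along with the energy that goes with them. On that side, at 75% of the stretch of the path in which the bonds change the electronic energy at B3LYP-D3(BJ)/def2-SVP in the gas phase is 2.7 kcal/mol above the complex of the two partners, with C1-C9 at 1.94 Å (bond order 0.75), N4-C7 at 1.87 Å (0.73).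

What remains is the matter of sequence. Is one of the two ring-closing bonds made while the other still waits, so that something like an open-chain species appears on the way? The bond orders followed over the whole stretch settle it: along the path C1-C9 and N4-C7 change together.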